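How high is the barrier of this step? An exam answer starts from the drawing, and the drawing is this one. `[Pd+:6]<-1<-2(<-[CH2:5]=[CH:4]1C(OC)=O)(<-[P:1](C)(C)CCC[P:2]2(C)C)[c:3]1cccc2c1cc([nH]2)C(=O)c1[nH]c2ccc(O)cc2c1>>[Pd+:6]<-1<-2<-3(<-[P:1](C)(C)CCC[P:2]3(C)C)[C@H:4](C(OC)=O)[CH2:5][c:3]32cccc2[nH]c(c[c]132)C(=O)c1cc2cc(ccc2[nH]1)O`. Both geometries and energies were computed with OrbMol v2 (a neural network potential). Begin with what sits on the metal. An arrow in the drawing shows a ligand atom that lends electrons to the metal, and neighbouring carbons with arrows are held side-on as one unit. At the start Pd6 holds bis(dimethylphosphino)propane. Its phosphorus atoms, P1 and P2, each carry methyl groups and are joined through a carbon chain. Beside them, C3 is an aryl carbon on the benzene ring of an indole; a ketone links that indole, through the carbon next to its ring nitrogen, to a second indole that bears a hydroxyl group. The remaining ligand is methyl acrylate, held side-on through C4 and C5, with the ester group on C4. The complex bears a single positive charge overall, and the counterion was left out. Now turn to the atoms that move. What happens here is an insertion of an alkene into a bond between cationic palladium and an aryl carbon. As drawn, C3-C5 forms, Pd6-C5 breaks, C4-C5 drops to a single bond and Pd6-C3 loosens. C5 ends up bonded to the aryl ring, and C4, with its ester, ends up bonded to Pd6 as an alkyl carbon.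

The drawing leaves some things open. Which groups stand across the metal from each other at each end of the step? At the start C3 stands across Pd6 from P1, at the end C4 from P2; rearranged forms were not computed. Does the barrier contain a turn of the alkene? The alkene starts near the plane of the other ligands, so no turn from an upright form is in the barrier. Where does the aryl ring go once C5 has joined it? The ring that moved stays on Pd6 at the end, side-on through C3 and its neighbour.

Then comes the shape at the three points. The new bond comes first. Before the step C3-C5 is 2.58 Å, at the saddle point 2.05 Å, after the step 1.51 Å. The ties to the metal follow. Before the step Pd6-C3 is 2.06 Å, at the saddle point 2.14 Å. Pd6-C5 is 2.35 Å before the step, 2.34 Å in the transition structure and 2.84 Å after the step. At the transition state Pd6-C4 is 2.15 Å, after the step 2.11 Å. The alkene carbons come next. C4-C5 goes from 1.36 Å through 1.42 Å at the saddle to 1.53 Å. The diphosphine ligand completes the picture. At the saddle point Pd6-P1 is 2.32 Å; it is 2.40 Å before the step and 2.26 Å after the step. Pd6-P2 reads 2.31 Å in the transition state, against 2.28 Å before the step and 2.37 Å after the step. The angle P1-Pd6-P2 is 89° before the step, 90° in the transition state and 90° after the step.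

The energies remain. OrbMol v2 aims to copy ωB97M-V/def2-TZVPD; a small network taught at this level on similar steps corrected its electronic energies. They can now be read in order. Numbers mean gas-phase electronic energy, measured from the starting form, where nothing else is named. The step carries an activation barrier of 4.2 kcal/mol in electronic energy. The barrier belongs to a single initial conformer. The step ends 19.0 kcal/mol below its start in electronic energy. The end form faces a barrier that comes to 23.2 kcal/mol in electronic energy for the way back. Thermal terms were taken from the potential without the correction. The free energy of the step at 298 K comes to -17.2 kcal/mol. The answer to the opening question is a free energy barrier of 4.2 kcal/mol at 298 K and one atmosphere (low modes treated after Grimme).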